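`C/C(C(F)F)=[C:9]1/[CH2:5][C:7](=O)[O:2]1`

Which bonds change in this step, and what does each molecule carry at the atoms that take part? C9 bears a double bond to an outer carbon, and that outer carbon holds a methyl group and a difluoromethyl group; C5 is a methylene carbon with two hydrogens; C7 is a carbonyl carbon; the reaction as drawn is `C/C(C(F)F)=[C:9]1/[CH2:5][C:7](=O)[O:2]1>>CC(C(F)F)=[C:9]=[O:2].O=[C:7]=[CH2:5]`. The step drawn here, read from left to right, is a [2+2] cycloreversion of a 4-alkylidene beta-lactone to two ketenes. The reactant holds a four-membered ring of C9, C5, C7 and O2. C5-C9 breaks and C7-O2 breaks, which leaves two separate molecules. C5-C7 rises to a double bond, and O2-C9 rises to a double bond. The product that holds C9 and O2 is the ketene `CC(=[C:9]=[O:2])C(F)F`: C9 is its central carbon, with O2 at one end and the carbon bearing the methyl and difluoromethyl groups at the other. The product that holds C5 and C7 is the unsubstituted ketene `[CH2:5]=[C:7]=O`, in which C7 stands between the methylene carbon C5 and the oxygen of the former carbonyl group. The structures are the gas-phase ones throughout, and a solvent model is laid on them in single-point calculations; all barriers rest on electronic energies from B3LYP-D3(BJ)/def2-SVP; every barrier is taken from the reactant at its lowest located minimum. For this step a barrier of 44.9 kcal/mol in the gas phase stands beside one of 42.6 kcal/mol in a conductor-like polarizable continuum model of toluene, and the shift is -2.3 kcal/mol. Among the steps counted for the class, 55 in all, the barrier shifts by a median of -2.5 kcal/mol, in eight of ten steps by -3.6 kcal/mol to -1.5 kcal/mol; this step belongs to those counted and lies within that span. Where a further step of this class comes in, the barrier in the conductor-like model of toluene is estimated as the one in the gas phase less 2.5 kcal/mol; the margin that goes with the estimate is 1.1 kcal/mol, the span's greatest distance from the median; what the margin covers is the shift's spread among the counted steps, not a model's error. Worked through for this step, 44.9 kcal/mol less 2.5 kcal/mol equals 42.4 kcal/mol, beside 42.6 kcal/mol computed in the conductor-like model of toluene, so that 0.2 kcal/mol lies between the two, inside the margin; the barrier in the gas phase, left as it is, lies 2.3 kcal/mol from the value computed in the conductor-like model of toluene.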